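`C[Si](C)(C)[C:7]([CH2:2][CH2:8][CH:4]=[CH2:1])=[CH2:6]`

The ring in which the bonds change holds six atoms at the saddle point, in a boat shape, and they are C1, C4, C8, C2, C7 and C6 of the step `C[Si](C)(C)[C:7]([CH2:2][CH2:8][CH:4]=[CH2:1])=[CH2:6]>>C[Si](C)(C)[C:7](=[CH2:2])[CH2:6][CH2:1][CH:4]=[CH2:8]`. The step drawn here, read from left to right, is a Cope rearrangement.

Start with the reactant. It is a chain of six carbons with a double bond at each end: C6 is double-bonded to C7, C7 is joined to C2, C2 to C8, C8 to C4, and C4 is double-bonded to C1. C6 and C1 are the two methylene ends of the chain. C2 and C8 are the two methylene groups in its middle, and C4 carries one hydrogen. The one substituent is a trimethylsilyl group, and it sits on C7, with silicon bonded directly to that carbon.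

Of the six reacting atoms, C7 is the one that bears a group other than hydrogen. C4 bears one hydrogen, and C1, C2, C6 and C8 each bear two. C2 and C6, the two neighbours of C7 among the reacting atoms, therefore carry nothing but hydrogen beside the carbon bearing the silyl group.

Now the bond changes. The two methylene ends meet: C1-C6 forms. The bond in the middle of the chain goes: C8-C2 breaks. The double bonds shift as well. C4-C8 rises to a double bond and C2-C7 rises to a double bond, while C1-C4 drops to a single bond and C7-C6 drops to a single bond.

In the product, C7 still bears the trimethylsilyl group, with C2 now its double-bonded methylene end and C6 now a chain carbon. C4 is double-bonded to C8, which has become the other methylene end. C6 and C1 form the new middle of the chain, joined by the new bond. Read without the labels, reactant and product are the same compound, `C=CCCC(=C)[Si](C)(C)C`: a chain of six carbons with a double bond at each end and the silyl group on the carbon next to one end.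

At B3LYP-D3(BJ)/def2-SVP in the gas phase: electronic energies, counted from the minimum at the reactant end of the path; a bond's progress is the share made of its change in Wiberg bond order between the path's two ends. This step's barrier is 39.4 kcal/mol and its reaction energy 0.0 kcal/mol. The saddle point has C1-C6 at 2.22 Å (bond order 0.40) and C8-C2 at 2.22 Å (bond order 0.40). 50%: so far, on the mean, the two forming and breaking bonds have come at the saddle point; over 509 steps of the class, computed alike, the median is 49%, and the middle eight tenths run from 47% to 53%: this step lies inside that span. Halved at the median of their reaction energies, -2.0 kcal/mol, these steps show a median of 48% at the saddle points of the half with the lower reaction energies and of 50% in the other half: in this class the bonds have come less far at the saddle points of the steps with the lower reaction energies; this step is of the half with the higher reaction energies. Three classes, computed alike and ordered by their median reaction energies, each with that median and, behind it, the median of how far the bonds have come at its saddle points: 205 steps of the kind a 1,3-dipolar cycloaddition of a nitrile sulfide to an alkyne: -75.4 kcal/mol, 18%; 195 steps of the kind a rearrangement of an isocyanide to a nitrile: -19.3 kcal/mol, 61%; this step's own class, 509 steps: -2.0 kcal/mol, 49%. In this step's class the bonds have come within 4 points of the class's median in eight of ten or more of the steps: so much to allow for on a next step of the class; less far the lower that next step's reaction energy.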